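What can be read off the drawings before any number is asked for? One molecule is `[CH2:1]=[CH2:9]`, two carbons, C1 and C9, joined by a double bond and carrying only hydrogens. The other is `[CH2:8]=[N:4]C(C)(C)C`: a methylene carbon, C8, doubly bonded to N4, and N4 bears a tert-butyl group. The products are `[CH:1]#[CH:9]` and `[CH3:8][NH:4]C(C)(C)C`. Two hydrogens therefore change owners. H1 leaves C1 and ends on C8; H9 leaves C9 and ends on N4. In bonds: C1-H1 breaks and C9-H9 breaks, while C8-H1 forms and N4-H9 forms. C9-C1 goes from double to triple as drawn, and C8-N4 drops to a single bond. The reacting atoms form a ring of six atoms at the transition state.

What would one expect from this alone? The forecaster reasoned that losing two vinylic hydrogens would cost a great deal and that saturating the imine would pay back only part of it. It reasoned that such a costly step should have a late transition state, with both hydrogens expected to be largely detached from their carbons. The forecaster expected a high barrier, since the bonds to be broken were thought to be strong ones with no activating group nearby. The forecaster pictured H1 moving as a hydride-like hydrogen to C8 and H9 as a proton-like hydrogen to N4. It reasoned that the hydride-like transfer should run ahead of the cleavage of C9-H9, so that the path would show two distinguishable stages.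

Before any of this can be tested, two conventions have to be known. For the energies: energies are given in electronic energy at B3LYP-D3(BJ)/def2-SVP in the gas phase, unless something else is named, and a barrier is counted from the complex of the two partners. For the bonds: charges are IAO charges and bond orders are Wiberg bond orders in the IAO basis.

Where do the two hydrogens stand in the lower part of the climb, and what has been paid there? In the calculation, 26% into the stretch of the path in which the bonds change, the electronic energy at B3LYP-D3(BJ)/def2-SVP in the gas phase stands at 32.2 kcal/mol above the complex of the two partners; C8-H1 is 1.66 Å long (bond order 0.12), N4-H9 is 1.56 Å long (0.15), C1-H1 is 1.11 Å long (0.83), C9-H9 is 1.13 Å long (0.79).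

How high is the top? The path culminates in a 56.3 kcal/mol barrier in electronic energy above the complex of the two partners at B3LYP-D3(BJ)/def2-SVP in the gas phase. A sceptic asks whether a second functional on the same geometry says something else; it yields a 62.2 kcal/mol barrier in electronic energy above the complex of the two partners at ωB97M-V/def2-TZVP//B3LYP-D3(BJ)/def2-SVP in the gas phase. Set against that first height, the blind forecast of 68.0 kcal/mol for the barrier in electronic energy above the complex of the two partners at B3LYP-D3(BJ)/def2-SVP in the gas phase lies 11.7 kcal/mol over the calculated value.

Where on the path does this top sit? The computed answer is that the transition state lies at 52% of the stretch of the path in which the bonds change. As to its position, the blind forecast that the transition state would be late does not hold: judged by how far the bond changes have come, the transition state is central.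

What remains to be checked is the far side of the summit. There the thing to look at is whether H1 and H9 have settled on C8 and N4, and what is left of their old bonds to C1 and C9. The optimised path shows that 75% into the stretch of the path in which the bonds change, the electronic energy at B3LYP-D3(BJ)/def2-SVP in the gas phase stands at 46.5 kcal/mol above the complex of the two partners; C8-H1 is 1.13 Å long (bond order 0.81), N4-H9 is 1.03 Å long (0.82), C1-H1 is 1.66 Å long (0.14), C9-H9 is 1.77 Å long (0.09).

Does the sequence of the two transfers come out of these data? For the bonds to H9, N4-H9 is half changed at 43% of the stretch of the path in which the bonds change, and C9-H9 is half changed at 42% of that stretch. For the bonds to H1, C8-H1 is half changed at 52% of that stretch, and C1-H1 is half changed at 51% of that stretch. Concerning the sequence, the blind forecast that C8-H1 would change before C9-H9 along the path has the numbers leaning against it: they put C9-H9 ahead, though not by enough on every measure for a firm call. The forecast that the path would run in two stages does not hold: the path runs in one stage.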